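`CC[C@:8]1(c2cccc(C#N)c2)[CH2:2][C:1](=O)[O:6]1`

C2-C8 and O6-C1 are the two bonds that have to break in `CC[C@:8]1(c2cccc(C#N)c2)[CH2:2][C:1](=O)[O:6]1>>CC[C:8](c1cccc(C#N)c1)=[O:6].O=[C:1]=[CH2:2]`. As drawn, from left to right, this step is a [2+2] cycloreversion of a beta-lactone to a ketene and a carbonyl compound. No new bond joins atoms that were apart in the reactant: every atom pair that changes is already bonded there. The reactant holds a four-membered ring, closed through C8, C2, C1 and O6, and a carbonyl group lies within it at C1. C1 bears an exocyclic oxygen through a double bond and is singly bonded to C2 and to the ring oxygen O6. C2 is a methylene carbon between C1 and C8, with two hydrogens and no other substituent. O6 links C1 to C8 and bears no hydrogen. C8 is a quaternary carbon and a stereocentre: beyond C2 and O6, it bears an ethyl group and a phenyl ring, and that ring carries a cyano group meta to the point of attachment. No bond of the ethyl group, the phenyl ring or the cyano group is among those that change, and no atom in the drawn structures carries a formal charge. With both ring bonds broken, the single ring piece becomes two molecules. C8-O6 rises to a double bond, and C8 now bears O6, the ethyl group and the cyanophenyl ring, as the carbonyl carbon of a ketone and a stereocentre no longer. C2-C1 rises to a double bond, and C1 now bears C2 and its original oxygen, each through a double bond, in ketene, with the two hydrogens still on C2. Both barriers are electronic energies in the gas phase, counted from the reactant at its lowest located minimum, on geometries from B3LYP-D3(BJ)/def2-SVP. -2.8 kcal/mol: by so much this step's barrier moves from B3LYP-D3(BJ)/def2-SVP, 48.6 kcal/mol, to B3LYP-D3(BJ)/def2-TZVP, 45.8 kcal/mol. Its class, 164 steps computed alike, has a median of -2.8 kcal/mol for that change, with eight of ten from -3.6 kcal/mol to -2.3 kcal/mol: this step lies inside that span. A next step of this class computed alike: its barrier at B3LYP-D3(BJ)/def2-SVP plus the class's median, give or take 0.8 kcal/mol, is what to expect at B3LYP-D3(BJ)/def2-TZVP: it held in eight of ten or more of these steps. For this step too the sum came within the allowance: 45.8 kcal/mol, 0.0 kcal/mol from its barrier at B3LYP-D3(BJ)/def2-TZVP; with nothing added the two barriers lie 2.8 kcal/mol apart; this step is itself among the 164 steps counted. On the same geometries the more reliable ωB97M-V/def2-TZVP gives this step a barrier of 55.1 kcal/mol.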